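`COC(=O)C[C@:9]12O[C@H:4]([CH:5]=[CH:1]1)[C:7](C(F)(F)F)=[C:8]2C(F)(F)F`

A: On the bridgehead C9 sits a methylene carrying the ester group, on the bridgehead C4 sits only a hydrogen, and C7 and C8 each bear a trifluoromethyl group. The bridging oxygen links C9 and C4. Drawn in full, the step is `COC(=O)C[C@:9]12O[C@H:4]([CH:5]=[CH:1]1)[C:7](C(F)(F)F)=[C:8]2C(F)(F)F>>COC(=O)C[c:9]1o[cH:4][cH:5][cH:1]1.FC(F)(F)[C:7]#[C:8]C(F)(F)F`.

The step drawn here, read from left to right, is a retro-Diels-Alder loss of an alkyne from a 7-oxanorbornadiene to a furan.

B: Which bonds are at stake?

A: C9-C8 and C4-C7 break. C7-C8 is drawn double in the reactant and triple in the alkyne.

B: What would one expect from the structures alone?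

A: The forecaster reasoned that both bonds would stretch in a single concerted stage through one transition state, with no intermediate. It reasoned that the step would cost some electronic energy, and that the transition state should therefore be central.

B: And between the two bonds?

A: The forecaster expected C9-C8 to run ahead of C4-C7 by a small margin. The alkyl substituent on C9 should stabilise partial positive or radical character there.

B: What about the height of the barrier?

A: The forecaster judged that two bonds would have to be largely broken before the furan ring paid anything back, and that the alkyne would add some reluctance to leave.

B: Which conventions apply to the calculation?

A: Energies are given in electronic energy at B3LYP-D3(BJ)/def2-SVP in the gas phase, unless something else is named, and a barrier is counted from the minimum at the reactant end of the path. Bond orders are Wiberg bond orders in the IAO basis.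

B: Where do C9-C8 and C4-C7 stand near the start of the stretch?

A: 2% into the stretch of the path in which the bonds change, the electronic energy at B3LYP-D3(BJ)/def2-SVP in the gas phase stands at 10.6 kcal/mol above the minimum at the reactant end of the path; C9-C8 is 1.70 Å long (bond order 0.86), C4-C7 is 1.59 Å long (0.91).

B: How high is the top of the path?

A: The calculation gives a barrier of 32.5 kcal/mol in electronic energy above the minimum at the reactant end of the path at B3LYP-D3(BJ)/def2-SVP in the gas phase. Beside it stands a barrier of 38.2 kcal/mol in electronic energy above the minimum at the reactant end of the path at ωB97M-V/def2-TZVP//B3LYP-D3(BJ)/def2-SVP in the gas phase. On the height, the blind forecast of 30.0 kcal/mol for the barrier in electronic energy above the minimum at the reactant end of the path at B3LYP-D3(BJ)/def2-SVP in the gas phase lies 2.5 kcal/mol under the calculated value.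

B: Where does the transition state lie?

A: The transition state lies at 45% of the stretch of the path in which the bonds change. The blind forecast that the transition state would be central does not hold: judged by how far the bond changes have come, the transition state is late.

B: Where are the midpoints of C9-C8 and C4-C7?

A: C9-C8 is half changed at 34% of the stretch of the path in which the bonds change, and C4-C7 is half changed at 39% of that stretch.

B: Do the two bonds change together or one after the other?

A: The blind forecast that C9-C8 would change before C4-C7 along the path stays open: the calculation does not settle it.

B: What shape does the path have?

A: The forecast that the path would run in one stage holds: along the path the bonds change in one stage.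

B: Take C9-C8 and C4-C7 to the last point of the stretch.

A: 97% into the stretch of the path in which the bonds change, the electronic energy at B3LYP-D3(BJ)/def2-SVP in the gas phase stands at 24.1 kcal/mol above the minimum at the reactant end of the path; C9-C8 is 2.74 Å long (bond order 0.06), C4-C7 is 2.74 Å long (0.06). The point at 97% of that stretch is not the path's end: its energy stands 6.1 kcal/mol above the minimum at the product end of the path. The calculation finds an 18.0 kcal/mol reaction energy in electronic energy between the minima at the two ends of the path at B3LYP-D3(BJ)/def2-SVP in the gas phase.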